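A forecaster working from the drawn structures alone could see the two molecules, the atoms that react and the bonds that change, and it could see none of the computed energies, lengths or bond orders. Partner A is `O=[C:7]=[CH:9]Br`, which bears C7 and C9, and partner B is `N#Cc1cccc([CH:4]=[O:6])c1`, which bears C4 and O6. In partner A, C7 is the central carbon of the ketene unit, double-bonded to its own oxygen and to C9, and C9 carries the bromine. In partner B, C4 and O6 make up the aldehyde group, and the benzene ring that bears this group has a cyano group meta to it. Two bonds form, C9-C4 and C7-O6. The product contains a four-membered ring of three carbons and one oxygen.

The forecaster reasoned that C7 would be strongly electrophilic and that the lone pair of O6 would be the natural nucleophile. C7-O6 should therefore be moderately advanced at the transition state, and C9-C4 should remain long. The forecaster concluded that the transition state would be central overall. The forecaster judged that the bromine on C9 would help by raising the electrophilicity of partner A. It reasoned that the cyano group would hurt by lowering the nucleophilicity of O6. These two effects were expected to offset each other in part, and the forecaster inferred its barrier from that balance.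

The optimised saddle point has a single imaginary frequency of 234i cm-1. The optimised structure places C9-C4 at 2.54 Å at the transition state, and the forecast of 2.45 Å for C9-C4 was 0.09 Å too short, which counts as a hit. For the oxygen end of the forming ring, the same structure places C7-O6 at 1.63 Å. The forecast of 1.85 Å for C7-O6 was 0.22 Å too long. The relaxed product has C9-C4 at 1.55 Å at the product end of the path and C7-O6 at 1.37 Å.

Energies come next. Unless something else is named, an energy here is an electronic energy at ωB97M-V/def2-TZVP on geometries from B3LYP-D3(BJ)/def2-SVP in the gas phase, and a barrier is counted from the separated molecules. The first energy question is what each partner spends on reaching the saddle point and what the contact between them returns. On that question, the 22.5 kcal/mol of electronic energy to distort partner A, the 5.0 kcal/mol of electronic energy to distort partner B and the electronic interaction energy of -15.6 kcal/mol between them add up to the barrier of 11.9 kcal/mol in electronic energy above the separated molecules at B3LYP-D3(BJ)/def2-SVP in the gas phase. The electronic distortion energy of partner B at B3LYP-D3(BJ)/def2-SVP in the gas phase, 5.0 kcal/mol, is smaller than that of partner A, 22.5 kcal/mol. The whole step carries a -33.3 kcal/mol reaction energy in electronic energy between the separate, relaxed molecules of the two sides at ωB97M-V/def2-TZVP//B3LYP-D3(BJ)/def2-SVP in the gas phase. Two continuum treatments of the surrounding medium come next. Going from the gas phase to the SMD (solvation model based on density) continuum model of toluene at B3LYP-D3(BJ)/def2-SVP, in electronic energy, lowers the barrier, counted from the separated molecules, by 1.3 kcal/mol. Going from the gas phase to the SMD (solvation model based on density) continuum model of acetonitrile at B3LYP-D3(BJ)/def2-SVP, in electronic energy, lowers the barrier, counted from the separated molecules, by 3.5 kcal/mol. Varying the functional and the basis set is the last energy question: keeping the structures of the saddle point and of the minima on both sides as B3LYP-D3(BJ)/def2-SVP gave them, the barrier in electronic energy above the separated molecules in the gas phase is 11.9 kcal/mol at B3LYP-D3(BJ)/def2-SVP, 11.0 kcal/mol at B3LYP-D3(BJ)/6-31G(d), 14.3 kcal/mol at B3LYP-D3(BJ)/def2-TZVP, 17.3 kcal/mol at ωB97X-D/def2-SVP and 18.6 kcal/mol at ωB97M-V/def2-TZVP. The blind forecast of 30.0 kcal/mol for the barrier in electronic energy above the separated molecules at ωB97M-V/def2-TZVP//B3LYP-D3(BJ)/def2-SVP in the gas phase was 11.4 kcal/mol too high.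

The remaining question concerns the electronic structure of the saddle point. By bond order is meant the Wiberg bond order in the IAO basis, by charge the IAO charge, at B3LYP-D3(BJ)/def2-SVP. Charge moves between the two molecules: partner A has taken up 0.11 e of charge at the transition state, and partner B has given up 0.11 e of charge at the transition state. The two forming bonds appear with C9-C4 with a bond order of 0.22 at the transition state and C7-O6 with a bond order of 0.57. Alongside them stand C9-C7 with a bond order of 1.36 and C4-O6 with a bond order of 1.38. C9-C4 has covered 23% of the way to its product bond order, and C7-O6 has covered 54% of the way to its product bond order. On average the two forming bonds stand at 38% of their change in bond order. The blind forecast that the transition state would be central does not hold: the saddle point is early.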